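`O=[N+]([O-])/[CH:9]=[CH:4]/[CH:3]=[CH2:2].CC(=O)[C:7](C)=[CH2:8]>>CC(=O)[C@:7]1(C)[C@@H:9]([N+](=O)[O-])[CH:4]=[CH:3][CH2:2][CH2:8]1`

`Cl/[CH:9]=[CH:4]/[CH:3]=[CH2:2].CC(=O)[C:7](C)=[CH2:8]>>CC(=O)[C@@:7]1(C)[C@H:9](Cl)[CH:4]=[CH:3][CH2:2][CH2:8]1`

The two reactions drawn here belong to one class: read from left to right, each is a Diels-Alder reaction.

Both reactions share one partner, an alkene in which the terminal methylene carbon C8 is doubly bonded to C7, and C7 carries a methyl group and an acetyl group. The other partner in each is a chain of four carbons with alternating double and single bonds, running C2, C3, C4, C9, with C2 as a terminal methylene carbon. Two new bonds form in each reaction: C2-C8 closes at one end of the chain, and C9-C7 closes at the other. No bond of the carbon skeleton breaks. In the same step, C2-C3 drops to a single bond, C4-C9 drops to a single bond, C8-C7 drops to a single bond, and C3-C4 rises to a double bond. The one group that is changed sits on C9: the nitro member carries a nitro group there, and the chloro member carries a chlorine atom. C9 is an atom that gains a bond in both members. Each product is a cyclohexene ring of six carbons with its double bond at C3-C4. In it, C9 bears the nitro group or the chlorine and stands next to C7, which keeps its methyl and acetyl groups.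

The numbers compared are barriers at B3LYP-D3(BJ)/def2-SVP in the gas phase; the two barriers have the same kind of zero: the separated molecules; both kinds of energy are computed on one set of geometries, optimised at B3LYP-D3(BJ)/def2-SVP, with the harmonic frequencies from there; which barrier is the lower is said only for gaps over 1.0 kcal/mol; the free energies are for 298.15 K, each molecule taken as an ideal gas at 1 atm; two freely moving molecules have become one body at the saddle point, which trades translation and rotation for vibration, and the free energy counts this trade where the electronic energy does not.

In electronic energy the calculation gives 7.4 kcal/mol for the nitro member and 8.7 kcal/mol for the chloro member: the two lie 1.3 kcal/mol apart, and the nitro member has the lower barrier.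

The barriers in free energy are 23.2 kcal/mol for the nitro member and 24.4 kcal/mol for the chloro member; the nitro member's is the lower by 1.2 kcal/mol.

Going from electronic energy to free energy, the barrier of the nitro member moves by +15.8 kcal/mol, that of the chloro member by +15.7 kcal/mol; the gap, the chloro member's barrier less the nitro member's, goes from +1.3 kcal/mol to +1.2 kcal/mol: a move of 0.1 kcal/mol.

With 3,505 pairs of 3,749 reactions of this class counted, a single barrier moves by a median of 15.0 kcal/mol, the gap of a pair by a median of 0.3 kcal/mol, signs left aside; eight of ten gaps stay within 0.7 kcal/mol; the order that is called in electronic energy, in 2,051 pairs, stands in free energy in 1,832, is turned round in 1 and is too close to call in 218; this pair is one of those counted.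

As for a further pair of this class, what the gap is in electronic energy serves as the estimate in free energy, and eight of ten stay within 0.7 kcal/mol of that; against a gap's 0.3 kcal/mol, a barrier's own median move is 15.0 kcal/mol: twice as much or more; how true the harmonic treatment is lies outside these numbers.

The gap of this pair moves by 0.1 kcal/mol, which lies within the 0.7 kcal/mol that covers eight cases of ten; the pair's order holds: the nitro member has the lower barrier in electronic energy and in free energy.

How often such an estimate holds was counted on some computed cases of the class; for further cases it may hold less often.

On the same geometries the more reliable ωB97M-V/def2-TZVP gives electronic barriers of 16.4 kcal/mol for the nitro member and 17.4 kcal/mol for the chloro member.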